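The structure under study is `C1C2(CCN(c3nccc(NCc4ccc(cc4Cl)Cl)n3)CC2)CN([C:5]([C@H:8]2[NH:4][CH2:3][CH2:2][O:7][CH2:1]2)=O)C1`. At one end lies a dichlorobenzyl group on an amino nitrogen, and that nitrogen is attached to a pyrimidine ring. The pyrimidine also bears the nitrogen of a piperidine ring, whose spiro carbon is shared with a pyrrolidine ring. The pyrrolidine nitrogen is acylated by the carbonyl carbon C5, and C5 is bonded to C8 of a morpholine ring. The ring atoms run C8-C1-O7-C2-C3-N4, and N4 closes back onto C8 and carries H4. No bond forms or breaks: this is a morpholine ring passing out of its chair.

The forecaster treated C8, C1, O7, C2, C3 and N4 as an ordinary ring of single bonds carrying heteroatoms, and took the way out of the chair to pass through a half-chair-like region with several torsions near eclipsed. Shorter carbon–oxygen and carbon–nitrogen bonds were thought to stiffen some torsions, while O7 and N4 offered fewer hydrogen eclipsing pairs, and the barrier was therefore placed near that of the parent carbocycle. The start looked favourable: equatorial C5 kept the bulky amide clear of cross-ring contacts, equatorial H4 left the nitrogen lone pair axial, and N4-H4 could lie near the carbonyl oxygen in a weak contact. In the twist-boat, the forecaster supposed, a well-chosen twist placed C5 pseudo-equatorial and added little new strain, although the torsion between amide and ring changed and the weak contact was partly lost. Some of that cost was judged recoverable, as the heteroatoms relieved flagpole repulsion and H4 could point loosely towards O7 across the ring. The large spiro and pyrimidine portion was regarded as a remote spectator. The forecaster concluded that the twist-boat lay well above the chair, with the barrier clearly above that end point.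

A neural network potential named OrbMol v2 gave the energies and structures. The chair is the one in which C5 on C8 is equatorial and H4 on N4 is equatorial. A chair stands at the start and a twist-boat at the end. The total pucker of the ring goes from 0.58 Å in the chair to 0.57 Å at the top and to 0.76 Å in the twist-boat. In the chair the sum of the three bond angles at N4 is about 330°, at the top 330°, in the twist-boat about 330°. Barriers start from the starting form, in gas-phase electronic energy, where nothing else is named. The path crosses a saddle point 8.4 kcal/mol above the start in electronic energy. The path started from a single starting conformer. On the barrier in electronic energy the forecaster named 10.8 kcal/mol, which is 2.4 kcal/mol too high. Thermal terms give 8.9 kcal/mol as the free energy of activation at 298 K (low modes after Grimme). The potential approximates ωB97M-V/def2-TZVPD. Counted from the start, the final form is 4.7 kcal/mol higher in electronic energy. The free energy of the step at 298 K comes to 5.1 kcal/mol. The forecast of 6.5 kcal/mol for the end minus the start in electronic energy ended up 1.8 kcal/mol too high. The twist-boat is held by a return barrier of 3.7 kcal/mol in electronic energy. Other ways out of this chair, and the other chair, were not computed.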